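`O=c1o[c:8](-c2ccccc2)[cH:7][cH:4][cH:5]1.CS[C:2]#[CH:1]`

Phenyl on C8 and the methylthio group on C2: those are the groups standing on reacting atoms in `O=c1o[c:8](-c2ccccc2)[cH:7][cH:4][cH:5]1.CS[C:2]#[CH:1]>>CS[C:2]1=[CH:1][C@@:8]2(c3ccccc3)OC(=O)[C@@H:5]1[CH:4]=[CH:7]2`. The step drawn here, read from left to right, is a Diels-Alder reaction of a 2-pyrone with an alkyne.

Pyrone ring, atom by atom: the carbonyl carbon is bonded to the ring oxygen, the ring oxygen to C8, and from there the ring runs through C7 and C4 to C5, which is bonded back to the carbonyl carbon. That makes six ring atoms. C8 carries the phenyl ring and has no hydrogen. C5 carries one hydrogen and stands right next to the carbonyl carbon. C7 and C4, the two atoms between these ends, carry one hydrogen each. Written with alternating bonds, the ring has double bonds at C7-C8 and C5-C4, with C4-C7 single between them.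

The partner is a small molecule with a terminal triple bond, C2-C1. C2 carries the sulfur of the methylthio group, and C1 carries one hydrogen.

Two bonds form, C5-C2 and C8-C1, so the sulfur-bearing end of the triple bond joins the hydrogen-bearing end of the pyrone's reacting stretch, and the hydrogen-bearing end joins the phenyl-bearing carbon. C7-C8 drops to a single bond, C5-C4 drops to a single bond, and C4-C7 rises to a double bond. C2-C1, triple in the reactant, is a double bond in the product.

New in the product is a six-membered carbon ring, bridged across C5 and C8 by the intact ester group. C8 now bears phenyl, the ring oxygen, C7 and C1; C5 bears its hydrogen, the carbonyl carbon, C4 and C2.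

Geometries from B3LYP-D3(BJ)/def2-SVP; on them electronic energies in the gas phase, barriers from the separated molecules. The barrier of this step: 24.4 kcal/mol at M06-2X/def2-TZVP; 23.5 kcal/mol at ωB97M-V/def2-TZVP; the move, -0.9 kcal/mol. The 77 steps of its class computed alike show -0.6 kcal/mol in the median for that change, eight of ten between -0.9 kcal/mol and +0.1 kcal/mol: this step lies at the lower edge of that span. A next step of this class computed alike: its barrier at M06-2X/def2-TZVP plus the class's median, give or take 0.7 kcal/mol, is what to expect at ωB97M-V/def2-TZVP: it held in eight of ten or more of these steps. For this step the sum is 23.8 kcal/mol and the barrier at ωB97M-V/def2-TZVP 23.5 kcal/mol: 0.3 kcal/mol apart, within the allowance; with nothing added the two barriers lie 0.9 kcal/mol apart; this step is itself among the 77 steps counted.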